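The forecaster thought first of the electron-poor ring and its three nitrogens. The reaction as drawn is `N([C@@H](CC(C)C)C(OC)=O)(CCCC#C)c1nc(Cl)n[c:1]([Cl:9])n1.Fc1cc[c:3]([O-:7])cc1>>n1[c:1]([O:7][c:3]2ccc(cc2)F)nc(N(CCCC#C)[C@H](C(OC)=O)CC(C)C)nc1Cl.[Cl-:9]`. The drawing shows an attack of an anionic nucleophile at a halogen-bearing aromatic carbon. In the substrate C1 carries Cl9, and in the product C1 carries O7, which remains bonded to C3 of the fluorinated ring. As drawn, C1-O7 forms and C1-Cl9 breaks, and Cl9 leaves as chloride.

The forecaster reasoned that the ring nitrogens and the second chlorine would make C1 strongly electrophilic. The amino substituent was thought to temper this a little. The forecaster judged that this donation should leave the character of the step unchanged. The forecaster argued that the fluorine para to O7 should slightly weaken the phenoxide as a nucleophile. It reasoned that the delocalised charge would make the anion softer than an alkoxide. The forecaster expected the ring to accept the negative charge very well, and it thought that this should keep the barrier small. The forecaster pictured the top of the barrier as resembling an adduct, with oxygen and chlorine both attached to C1. It expected the forming carbon-oxygen bond to be long next to a normal ether bond. It also expected the breaking carbon-chlorine bond to be moderately stretched beyond its usual length.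

The calculation takes over here. Both energies and geometries stem from the neural network potential OrbMol v2. Throughout, values are gas-phase free energy (low modes treated after Grimme, at 298 K and 1 atm), measured from the complex of the two partners, unless said otherwise. What is the height of the barrier? This step has a 4.5 kcal/mol barrier. The blind forecast of 6.0 kcal/mol for the barrier lay 1.5 kcal/mol too high. Next comes a -28.8 kcal/mol reaction energy between the two end minima, where the products remain together as one complex. The barrier rests on one initial conformer.

GFN2-xTB supplied both the charges and the Wiberg bond orders. Which bond orders mark the top of the barrier? The computed structure shows C1-O7 with a bond order of 0.28 in the transition state, C1-Cl9 with a bond order of 0.95 and C3-O7 with a bond order of 1.30.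

Now the distances. The optimised geometry places C1-O7 at 2.06 Å at the transition state, beside a C1-O7 distance of 1.34 Å at the product end. The blind guess of 1.90 Å for C1-O7 in the transition state proved 0.16 Å too short. For the carbon-chlorine bond the calculation finds C1-Cl9 measuring 1.74 Å in the path's first minimum, then C1-Cl9 at 1.75 Å at the saddle point. The guess of 2.05 Å for C1-Cl9 was 0.30 Å too long. The potential imitates ωB97M-V/def2-TZVPD. The energy of the saddle point was lowered by three tenths of a kcal/mol, to agree with DFT on steps of this kind.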